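Start with what is drawn. In the diazo compound `[N-:1]=[N+:9]=[CH:8]c1ccccc1` the carbon C8 carries a phenyl ring and one hydrogen and is joined to N9, which is joined in turn to the end nitrogen N1. In the alkyne `[CH:5]#[C:6]C(F)(F)F` the carbon C6 carries the trifluoromethyl group, while C5 carries only a hydrogen. The product `FC(F)(F)[C:6]1=[CH:5][N:1]=[N:9][C@@H:8]1c1ccccc1` has a ring made of C8, N9, N1, C5 and C6. To get there, C8-C6 forms and N1-C5 forms, C8-N9 drops to a single bond, and C6-C5 drops to a double bond.

How high would one put the climb with only these drawings in hand? The forecaster reasoned that the diazo compound is a reactive, electron-rich partner and that the trifluoromethyl group pulls the empty orbital of the alkyne down. It reasoned that the small orbital gap should keep the climb below that of a plain alkyne. Bending two linear units toward a ring was expected to cost something, and the forecaster thought that part of the conjugation between C8 and the phenyl ring would be given up. For the energy of the whole step the forecaster argued that two pi bonds would be traded for two sigma bonds, and that the instability of the diazo compound should add to the release. The forecaster judged that a ring with a saturated C8 would gain no special stabilisation.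

Now the energies, with the convention stated once: the level is ωB97M-V/def2-TZVP//B3LYP-D3(BJ)/def2-SVP in the gas phase and the energies are given in electronic energy, unless something else is named; a barrier is counted from the separated molecules. For this saddle point the calculation finds a barrier in electronic energy above the separated molecules at ωB97M-V/def2-TZVP//B3LYP-D3(BJ)/def2-SVP in the gas phase that comes to 10.2 kcal/mol. On the height of the climb, the blind forecast of 12.0 kcal/mol for the barrier in electronic energy above the separated molecules at ωB97M-V/def2-TZVP//B3LYP-D3(BJ)/def2-SVP in the gas phase was 1.8 kcal/mol too high, which counts as a hit. The step as a whole has a reaction energy in electronic energy between the separate, relaxed molecules of the two sides at ωB97M-V/def2-TZVP//B3LYP-D3(BJ)/def2-SVP in the gas phase that comes to -57.7 kcal/mol. The blind forecast of -46.0 kcal/mol for the reaction energy in electronic energy between the separate, relaxed molecules of the two sides at ωB97M-V/def2-TZVP//B3LYP-D3(BJ)/def2-SVP in the gas phase was 11.7 kcal/mol too high.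

That barrier is only one way of quoting the same saddle point. Take the kind of energy. As for zero-point energy, going from electronic energy to electronic energy with zero-point energy at B3LYP-D3(BJ)/def2-SVP in the gas phase moves the barrier, counted from the separated molecules, by 0.8 kcal/mol, which counts as about the same. For the enthalpy, going from electronic energy to enthalpy at B3LYP-D3(BJ)/def2-SVP in the gas phase moves the barrier, counted from the separated molecules, by 0.5 kcal/mol, which counts as about the same. The free energy of activation is the difference in free energy between the saddle point and the chosen starting point, and it is the quantity that enters the rate. In the harmonic treatment, going from electronic energy to free energy (harmonic, 1 atm) at B3LYP-D3(BJ)/def2-SVP in the gas phase raises the barrier, counted from the separated molecules, by 12.9 kcal/mol. With the low modes treated after Grimme, the optimised structures lead to a barrier in free energy (low modes after Grimme, 1 atm) above the separated molecules at ωB97M-V/def2-TZVP//B3LYP-D3(BJ)/def2-SVP in the gas phase that comes to 24.2 kcal/mol. Changing the standard state gives a barrier in free energy (low modes after Grimme, 1 M) above the separated molecules at ωB97M-V/def2-TZVP//B3LYP-D3(BJ)/def2-SVP in the gas phase that comes to 22.3 kcal/mol.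

Then there is the starting point of the count. The two partners can form a complex on the way in, and counting from it one gets a barrier in electronic energy above the complex of the two partners at ωB97M-V/def2-TZVP//B3LYP-D3(BJ)/def2-SVP in the gas phase that comes to 14.8 kcal/mol.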